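How far apart do two kinds of calculation put the barrier of this step, and what do I allow for on the next one of its class?

Start with the drawing, `CC(=O)[C:9]#[N+:6][O-:4].CN(C)C(=O)[C:5]#[N:7]>>CC(=O)[c:9]1[n:6][o:4][c:5](C(=O)N(C)C)[n:7]1`, and with what stands on its reacting atoms. As drawn, from left to right, this step is a 1,3-dipolar cycloaddition of a nitrile oxide to a nitrile.

The first molecule, `CC(=O)[C:9]#[N+:6][O-:4]`, carries an acetyl group on C9: the carbonyl carbon of that group is bonded directly to C9, and the only other partner of C9 is N6, through a triple bond. N6 carries the formal positive charge and is bonded to O4, the terminal oxygen, which carries the formal negative charge. The second molecule, `CN(C)C(=O)[C:5]#[N:7]`, carries a dimethylamide group on C5: the amide carbonyl carbon is bonded to C5, and the two methyl groups stand on the amide nitrogen, one bond out from that carbonyl carbon. C5 is triple-bonded to N7, and N7 is a terminal atom with no substituent. Each reacting carbon therefore has a carbonyl carbon as its neighbour.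

Which atoms meet? Two bonds form: C9-N7 and O4-C5. N6 remains between C9 and O4, and N7 remains bonded to C5. C9-N6 and N7-C5, both drawn as triple bonds in the reactants, stand as ring bonds in the product. What is new in `CC(=O)[c:9]1[n:6][o:4][c:5](C(=O)N(C)C)[n:7]1` is a five-membered ring through C9, N6, O4, C5 and N7, with N6 and O4 neutral as drawn, the acetyl group on C9 and the dimethylamide group on C5.

On geometries from B3LYP-D3(BJ)/def2-SVP throughout: electronic energies in the gas phase, with barriers from the separated molecules. Between B3LYP-D3(BJ)/def2-SVP and ωB97M-V/def2-TZVP this step's barrier moves by +4.1 kcal/mol: from 6.8 kcal/mol to 10.9 kcal/mol. That move has a median of +3.8 kcal/mol in its class (63 steps computed alike) and runs from +3.1 kcal/mol to +4.5 kcal/mol in eight of ten: this step lies inside that span. Add the class's median to a barrier at B3LYP-D3(BJ)/def2-SVP: in eight of ten or more of these steps the sum lay within 0.7 kcal/mol of the barrier at ωB97M-V/def2-TZVP; on a next step of the class allow for as much. For this step too the sum came within the allowance: 10.6 kcal/mol, 0.3 kcal/mol from its barrier at ωB97M-V/def2-TZVP; with nothing added the two barriers lie 4.1 kcal/mol apart; this step is itself among the 63 steps counted.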